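`C[C:8]#[C:3]C.C[S:7][OH:2]>>C/[CH:8]=[C:3](\C)[S@@:7](C)=[O:2]`

`C[C:8]#[C:3]C.C[Si](C)(C)C[S:7][OH:2]>>C[Si](C)(C)C[S@:7](/[C:3](C)=[CH:8]/C)=[O:2]`

Read from left to right, both reactions drawn here are of one class: each is a syn addition of a sulfenic acid to an alkyne over five centres, giving the vinyl sulfoxide.

The single change between the two structures is the group on S7: a methyl group in the methyl member, a (trimethylsilyl)methyl group in the (trimethylsilyl)methyl member. The alkyne partner is identical in both: a chain of four carbons whose inner atoms, C3 and C8, carry the triple bond and one methyl group each. The other partner is a sulfenic acid, in which S7 is singly bonded to O2 and to the varied group, and O2 carries H2. In both members O2-H2 breaks, C8-H2 forms and C3-S7 forms. C8-C3, drawn triple in the alkyne, is drawn double in the product. The varied group stands directly on S7, an atom that gains a bond. In the (trimethylsilyl)methyl member a methylene carbon is the atom joined to S7, and the silicon, with its three methyl groups, is attached to that carbon. In each product C3 bears S7 and a methyl group, C8 bears the former H2 and a methyl group, and S7 is drawn with a double bond to O2.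

The numbers compared are electronic energies in the gas phase; gaps of 1.0 kcal/mol or less are left uncalled; each structure is the one optimised at B3LYP-D3(BJ)/def2-SVP, whatever the level of its energy; for either member a barrier is the height above the separated molecules. The barriers at B3LYP-D3(BJ)/def2-SVP are 11.2 kcal/mol for the methyl member and 9.3 kcal/mol for the (trimethylsilyl)methyl member; the gap is 1.9 kcal/mol, and the lower barrier is the (trimethylsilyl)methyl member's. The methyl member's barrier stands at 12.5 kcal/mol and the (trimethylsilyl)methyl member's at 11.3 kcal/mol at B3LYP-D3(BJ)/def2-TZVP; between the two lies a gap of 1.2 kcal/mol, the (trimethylsilyl)methyl member being the lower. Between B3LYP-D3(BJ)/def2-SVP and B3LYP-D3(BJ)/def2-TZVP the two barriers move by +1.3 kcal/mol (the methyl member) and +2.0 kcal/mol (the (trimethylsilyl)methyl member); the (trimethylsilyl)methyl member's barrier less the methyl member's makes a gap of -1.9 kcal/mol before the change and of -1.2 kcal/mol after, a move of 0.7 kcal/mol. Over 212 counted pairs, made of 169 reactions of this class, a barrier's move has a median size of 1.8 kcal/mol, a gap's move one of 0.3 kcal/mol, and eight of ten gaps move by no more than 0.6 kcal/mol; counted over the 99 pairs whose gap is called at B3LYP-D3(BJ)/def2-SVP: the same order at B3LYP-D3(BJ)/def2-TZVP in 86, the other order in none, too close to call in 13; the count holds this pair too. With a further pair of the class in view, the gap at B3LYP-D3(BJ)/def2-SVP stands for the gap at B3LYP-D3(BJ)/def2-TZVP, give or take 0.6 kcal/mol in eight cases of ten; a barrier by itself moves by 1.8 kcal/mol in the median, at least twice as far as a gap (0.3 kcal/mol); these numbers leave aside how near either level comes to the truth. For this pair the gap's move is 0.7 kcal/mol: beyond the 0.6 kcal/mol of eight in ten; and the order stands: the lower barrier is the (trimethylsilyl)methyl member's at B3LYP-D3(BJ)/def2-SVP and at B3LYP-D3(BJ)/def2-TZVP.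

How often such an estimate holds was counted on some computed cases of the class; for further cases it may hold less often.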